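What sits at the reacting atoms? In `C[C:2]1=[CH:5]CC[CH:9]=[CH:4]1.c1coc([CH:7]=[O:3])n1>>C[C:2]1=[CH:4][C@H:9]2CC[C@@H:5]1[O:3][C@@H:7]2c1ncco1`, a methyl group stands on C2, which is bonded to the ring carbon C5, and the aldehyde carbon C7 carries an oxazole ring. C5 and C9 each bear one hydrogen and a methylene group of the six-membered ring.

Which bonds change? Two bonds form, C9-C7 and C5-O3. C7-O3 drops to a single bond, C2-C5 and C9-C4 each drop to a single bond, and C4-C2 rises to a double bond. The reacting atoms form a ring of six atoms at the transition state, and the path is exo.

As drawn, from left to right, this step is a hetero-Diels-Alder reaction of a diene with a heterodienophile.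

How high should the barrier be, judged from the structures alone? The forecaster reasoned that the strong carbon-oxygen double bond and the poor interaction of the oxygen lone pairs with the diene ends would make an uncatalysed addition of an aldehyde hard. The methyl donor and the electron-poor oxazole ring were expected to ease this somewhat.

How much energy should the step release? The forecaster reasoned that two pi bonds turning into two sigma bonds would make the step favourable. It expected less gain than in an all-carbon cycloaddition. It argued that the strong carbon-oxygen pi bond and the lost conjugation of carbonyl and oxazole would cost part of that gain.

What does the calculation say about the climb? The level is ωB97M-V/def2-TZVP//B3LYP-D3(BJ)/def2-SVP in the gas phase, the energies are given in electronic energy and a barrier is counted from the separated molecules, unless something else is named. The saddle point comes out with a barrier of 22.8 kcal/mol in electronic energy above the separated molecules at ωB97M-V/def2-TZVP//B3LYP-D3(BJ)/def2-SVP in the gas phase. The blind forecast of 25.0 kcal/mol for the barrier in electronic energy above the separated molecules at ωB97M-V/def2-TZVP//B3LYP-D3(BJ)/def2-SVP in the gas phase was 2.2 kcal/mol too high.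

What do the other kinds of energy make of the same saddle point? Zero-point energy brings a barrier of 24.5 kcal/mol in electronic energy with zero-point energy above the separated molecules at ωB97M-V/def2-TZVP//B3LYP-D3(BJ)/def2-SVP in the gas phase. Next comes a barrier of 23.8 kcal/mol in enthalpy above the separated molecules at ωB97M-V/def2-TZVP//B3LYP-D3(BJ)/def2-SVP in the gas phase. The step to free energy brings a barrier of 37.7 kcal/mol in free energy (harmonic, 1 atm) above the separated molecules at ωB97M-V/def2-TZVP//B3LYP-D3(BJ)/def2-SVP in the gas phase.

What changes with the soft vibrations? The treatment of low modes after Grimme places each vibration's entropy between that of a harmonic oscillator and that of a free rotor, the closer to the rotor the softer the vibration, while zero-point energy and enthalpy stay harmonic. This treatment gives a barrier of 38.4 kcal/mol in free energy (low modes after Grimme, 1 atm) above the separated molecules at ωB97M-V/def2-TZVP//B3LYP-D3(BJ)/def2-SVP in the gas phase.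

And the standard state? The harmonic treatment now gives a barrier of 35.8 kcal/mol in free energy (harmonic, 1 M) above the separated molecules at ωB97M-V/def2-TZVP//B3LYP-D3(BJ)/def2-SVP in the gas phase. The Grimme treatment gives a barrier of 36.5 kcal/mol in free energy (low modes after Grimme, 1 M) above the separated molecules at ωB97M-V/def2-TZVP//B3LYP-D3(BJ)/def2-SVP in the gas phase.

Where does the step lead? The path closes with a reaction energy that comes to -13.1 kcal/mol in electronic energy between the minima at the two ends of the path at B3LYP-D3(BJ)/def2-SVP in the gas phase. The same minima show a reaction energy that comes to -18.6 kcal/mol in electronic energy between the minima at the two ends of the path at ωB97M-V/def2-TZVP//B3LYP-D3(BJ)/def2-SVP in the gas phase. The separate molecules show a reaction energy that comes to -22.1 kcal/mol in electronic energy between the separate, relaxed molecules of the two sides at ωB97M-V/def2-TZVP//B3LYP-D3(BJ)/def2-SVP in the gas phase. The blind forecast of -18.0 kcal/mol for the reaction energy in electronic energy between the separate, relaxed molecules of the two sides at ωB97M-V/def2-TZVP//B3LYP-D3(BJ)/def2-SVP in the gas phase was 4.1 kcal/mol too high.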